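Two reactions are drawn, the 2-furyl member as `CC(C)/[CH:6]=[S+:2]/[O-:8].C/[CH:7]=[CH:4]\c1ccco1>>CC(C)[C@@H:6]1[S:2][O:8][C@H:4](c2ccco2)[C@@H:7]1C` and the trifluoromethyl member as `CC(C)/[CH:6]=[S+:2]/[O-:8].C/[CH:7]=[CH:4]\C(F)(F)F>>CC(C)[C@H:6]1[S:2][O:8][C@@H:4](C(F)(F)F)[C@H:7]1C`. One class holds both reactions shown: taken from left to right as drawn, either one is a 1,3-dipolar cycloaddition of a sulfine (a thiocarbonyl oxide) to an alkene.

Both members have the same sulfine on the left-hand side: C6 carries an isopropyl group and is double-bonded to S2, and S2, with a formal positive charge, is bonded to O8, with a formal negative charge. Both also have, beside it, an alkene with a double bond between C7 and C4 and a methyl group on C7. In each member the right-hand side is one neutral molecule with a five-membered ring that runs through C6, S2, O8, C4 and C7. Two bonds are new there, C6-C7 and O8-C4. C6-S2 drops to a single bond, and C7-C4 drops to a single bond. The formal charges on S2 and O8 are gone. The one group that is changed stands on C4: a 2-furyl group in the 2-furyl member, a trifluoromethyl group in the trifluoromethyl member. On the left-hand side it sits directly on this alkene carbon, an atom whose bonds change. On the right-hand side it sits on the same atom, now a ring carbon bonded to O8 and C7: the new O8-C4 bond ends at the carbon that bears the group, and the new C6-C7 bond ends at its neighbour.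

The structures of reactants and products were optimised once, at B3LYP-D3(BJ)/def2-SVP, and both levels use them; gas phase and electronic energy are common to the four reaction energies; for both members the reaction energy is taken between the separate, relaxed molecules of the two sides, right-hand side less left-hand side; which member has the lower, that is the more negative, reaction energy is said only for differences above 1.0 kcal/mol. At M06-2X/def2-TZVP the reaction energy of the 2-furyl member is -33.1 kcal/mol and that of the trifluoromethyl member -35.4 kcal/mol: the trifluoromethyl member is lower in reaction energy by 2.3 kcal/mol. The 2-furyl member's reaction energy at ωB97M-V/def2-TZVP amounts to -32.9 kcal/mol, the trifluoromethyl member's to -34.2 kcal/mol: a difference of 1.3 kcal/mol, and the trifluoromethyl member lies lower. The difference, the trifluoromethyl member's reaction energy less the 2-furyl member's, is itself a reaction energy: that of a formal exchange, the trifluoromethyl member's reaction run forwards and the 2-furyl member's run backwards. The step from M06-2X/def2-TZVP to ωB97M-V/def2-TZVP changes the reaction energy of the 2-furyl member by +0.2 kcal/mol and that of the trifluoromethyl member by +1.2 kcal/mol; the difference between the two changes by 1.0 kcal/mol, from -2.3 kcal/mol to -1.3 kcal/mol. The count for this class covers 480 pairs built from 376 reactions: this change of level shifts a reaction energy by 0.6 kcal/mol and the difference within a pair by 0.3 kcal/mol, median sizes; in eight pairs out of ten the difference changes by at most 0.7 kcal/mol; of 354 pairs with a lower member at M06-2X/def2-TZVP, that member is still the lower at ωB97M-V/def2-TZVP in 334, the other one in none, and the call is too close in 20; this pair was itself counted. If the pair is a new one of this class, no correction is applied: the difference at M06-2X/def2-TZVP is taken over at ωB97M-V/def2-TZVP, and eight times out of ten that misses by 0.7 kcal/mol or less; the ranking is kept in 334 of 354 ranked pairs; single reaction energies are shifted at least twice as much, 0.6 kcal/mol against 0.3 kcal/mol in the median; whether either level is right in itself, these counts do not say. For this pair the rule is off by 1.0 kcal/mol, a miss outside the 0.7 kcal/mol that covers eight pairs in ten; the ranking is the same both times: the trifluoromethyl member lies lower at M06-2X/def2-TZVP and at ωB97M-V/def2-TZVP.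

How often such an estimate holds was counted on some computed cases of the class; for further cases it may hold less often.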